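Let us put the step on the board: `CC[C:3]1=[CH:7][CH2:1][C:4](=O)[O:2][C@@H:6]1c1ccccc1>>CC/[C:3]([CH:7]=[CH2:1])=[CH:6]/c1ccccc1.O=[C:4]=[O:2]`. Two bonds have to break, C1-C4 and C6-O2, and the list of new links between unbonded atoms is empty. The step drawn here, read from left to right, is a retro-hetero-Diels-Alder loss of carbon dioxide from a 3,6-dihydro-2-pyranone to a diene.

Let us read the reactant slowly. It is a six-membered ring with one oxygen in it, and the ring carries a carbonyl group. Walking round the ring, we pass C3, C7, C1, C4, O2 and C6, and then we are back at C3. The drawn double bond of the ring joins C7 to C3. C4 is the carbonyl carbon, bonded to C1 on one side and to the ring oxygen O2 on the other. C6 carries the phenyl group and a hydrogen, and it stands between O2 and C3. C3 carries the ethyl group, and C1 is a methylene carbon between C7 and C4. The two breaking bonds flank O2-C4 in the ring, one at each of its ends.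

Cutting them frees C4 with O2 and the carbonyl oxygen, and those three atoms are the carbon dioxide on the right of the arrow, `O=[C:4]=[O:2]`. The chain of C1, C7, C3 and C6 stays in one piece as the diene `[CH2:1]=[CH:7]/[C:3](=[CH:6]\c1ccccc1)CC`. In that diene C1-C7 rises to a double bond, C3-C6 rises to a double bond, and C7-C3 drops to a single bond. In the carbon dioxide, O2-C4 rises to a double bond.

Now the conventions for the numbers on the board. What follows is electronic energy at B3LYP-D3(BJ)/def2-SVP in the gas phase wherever nothing else is named, with each barrier counted from the minimum at the reactant end of the path. Charges are IAO charges and bond orders are Wiberg bond orders in the IAO basis.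

We keep our eyes on C1-C4 and C6-O2, and at 1% of the stretch of the path in which the bonds change the electronic energy at B3LYP-D3(BJ)/def2-SVP in the gas phase is 12.3 kcal/mol above the minimum at the reactant end of the path, with C1-C4 at 1.53 Å (bond order 0.95), C6-O2 at 1.59 Å (0.82).

Where does the transition state lie? The transition state lies at 57% of the stretch of the path in which the bonds change. And how far have the bond changes come there? Judged by how far the bond changes have come, the transition state is central. How high is that saddle point? The calculation gives a barrier in electronic energy above the minimum at the reactant end of the path at B3LYP-D3(BJ)/def2-SVP in the gas phase that comes to 38.6 kcal/mol. Beside it stands a barrier in electronic energy above the minimum at the reactant end of the path at ωB97M-V/def2-TZVP//B3LYP-D3(BJ)/def2-SVP in the gas phase that comes to 46.7 kcal/mol.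

Which of the two breaking bonds is further along at that saddle point? C6-O2 is further along than C1-C4 at the transition state. Do they change together or one after the other? Along the path C6-O2 changes before C1-C4. C6-O2 reaches half of its change at 40% of the stretch of the path in which the bonds change, and C1-C4 reaches half of its change at 65% of that stretch. The path has a single stage.

We go back to C1-C4 and C6-O2, and at 74% of the stretch of the path in which the bonds change the electronic energy at B3LYP-D3(BJ)/def2-SVP in the gas phase is 34.0 kcal/mol above the minimum at the reactant end of the path, with C1-C4 at 1.99 Å (bond order 0.33), C6-O2 at 2.39 Å (0.08). At 74% of that stretch the path is not yet at its end: the energy there lies 34.4 kcal/mol above the minimum at the product end of the path. The step as drawn has a reaction energy of -0.4 kcal/mol in electronic energy between the minima at the two ends of the path at B3LYP-D3(BJ)/def2-SVP in the gas phase.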